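What could the forecaster see, and what not? It had the drawn structures, the list of bonds that change, the method and the medium. It had no energy, no length and no bond order from the calculation.

What do the structures show? The reactant `N[CH:1]1[CH2:3][CH:5]1[C-:7]=[NH2+:4]` is a three-membered ring of C1, C3 and C5. C1 carries an amino group, C3 is a methylene, and C5 carries the exocyclic carbon C7, which is drawn with a negative formal charge and a double bond to the positively charged N4. The products are `N[CH:1]=[CH2:3]` and `[C:7]([NH2:4])#[CH:5]`. C1-C5 breaks and C3-C5 breaks. C5 leaves the ring with C7 and N4, while C1 and C3 stay joined.

How high did the forecaster think the barrier would be? The forecaster pictured C7 as a singlet carbene stabilised by its amino group. It reasoned that this nitrogen donates into the empty orbital of the carbene carbon, so that the lone pair would be reluctant to build a new bond. The barrier was therefore expected to lie above that of a plain cyclopropyl carbene.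

How far should each ring bond stretch? The forecaster reasoned that the amino group on C1 could stabilise positive or radical character growing there. C1-C5 was therefore expected to lengthen sooner and further, and C3-C5 at the unsubstituted methylene was expected to lag.

Where should the saddle point lie? The forecaster assumed a reaction that releases energy but has to cross a high barrier. It concluded that the transition state should sit midway, with the ring opening and the new pi bonds still incomplete.

What does the climb cost? For everything that comes next, the level is ωB97M-V/def2-TZVP//B3LYP-D3(BJ)/def2-SVP in the gas phase and the energies are given in electronic energy, unless something else is named; a barrier is counted from the minimum at the reactant end of the path. The optimised path has a 44.5 kcal/mol barrier in electronic energy above the minimum at the reactant end of the path at ωB97M-V/def2-TZVP//B3LYP-D3(BJ)/def2-SVP in the gas phase. On this energy, the blind forecast of 31.0 kcal/mol for the barrier in electronic energy above the minimum at the reactant end of the path at ωB97M-V/def2-TZVP//B3LYP-D3(BJ)/def2-SVP in the gas phase was 13.5 kcal/mol too low.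

What becomes of the bond at the amino-bearing carbon? The path starts with C1-C5 at 1.56 Å at the reactant end of the path and reaches C1-C5 at 2.46 Å at the transition state. The forecast of 2.20 Å for C1-C5 was 0.26 Å too short.

And the bond to the methylene? Here the computed geometries have C3-C5 at 1.53 Å at the reactant end of the path and C3-C5 at 1.89 Å at the transition state. For this distance, the forecast of 1.92 Å for C3-C5 was 0.03 Å too long, which counts as a hit.

How far along is the saddle point? To fix the terms, charges are IAO charges and bond orders are Wiberg bond orders in the IAO basis, at B3LYP-D3(BJ)/def2-SVP. In these bond orders, C1-C5 has made 87% of its change in bond order at the transition state, whereas C3-C5 has made 43% of its change in bond order. On average the two breaking bonds stand at 65% of their change in bond order. As to where the saddle point lies on the path, the blind forecast that the transition state would be central does not hold: the saddle point is late.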